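`[CH:1]#[N+:5][NH-:2].COC(OC)/[CH:3]=[CH:7]/C`

Look at the alkene first. C3 carries the dimethyl acetal group and C7 carries a methyl group, and each holds one hydrogen. On the other molecule, C1 is a bare terminus with one hydrogen, N5 in the middle bears the positive formal charge, and N2 at the other end bears one hydrogen and the negative formal charge. Here is the step as drawn: `[CH:1]#[N+:5][NH-:2].COC(OC)/[CH:3]=[CH:7]/C>>COC(OC)[C@H:3]1[NH:2][N:5]=[CH:1][C@@H:7]1C`. The step drawn here, read from left to right, is a 1,3-dipolar cycloaddition of a nitrile imine to an alkene.

What must change? C1-C7 and N2-C3 form, and these two new bonds close a ring of five atoms. C7-C3 drops to a single bond, and C1-N5 is drawn as a double bond in the product.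

How high should the climb be? The forecaster reasoned that the unsubstituted dipole would be quite reactive toward a simple alkene. It thought this alkene would be a weaker partner, with a substituent at each end and no activation. It expected the acetal group beside the forming N2-C3 bond to add some cost. The forecaster expected a barrier above that of a terminal alkene. And the energy of the whole step? The forecaster reasoned that two new sigma bonds would more than repay the lost delocalization of the dipole.

Now to the calculation. For everything below, the level is ωB97M-V/def2-TZVP//B3LYP-D3(BJ)/def2-SVP in the gas phase, the energies are given in electronic energy and a barrier is counted from the separated molecules, unless something else is named.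

Start at the bottom of the ladder, where you meet a 7.7 kcal/mol barrier in electronic energy above the separated molecules at ωB97M-V/def2-TZVP//B3LYP-D3(BJ)/def2-SVP in the gas phase. The blind forecast of 12.5 kcal/mol for the barrier in electronic energy above the separated molecules at ωB97M-V/def2-TZVP//B3LYP-D3(BJ)/def2-SVP in the gas phase came out 4.8 kcal/mol too high.

The next rung holds a 9.0 kcal/mol barrier in electronic energy with zero-point energy above the separated molecules at ωB97M-V/def2-TZVP//B3LYP-D3(BJ)/def2-SVP in the gas phase. Then comes an 8.4 kcal/mol barrier in enthalpy above the separated molecules at ωB97M-V/def2-TZVP//B3LYP-D3(BJ)/def2-SVP in the gas phase. The free energy of activation is the Gibbs energy of the transition state minus that of the reactants, the quantity that fixes the rate of the step. On that scale you find a 20.9 kcal/mol barrier in free energy (harmonic, 1 atm) above the separated molecules at ωB97M-V/def2-TZVP//B3LYP-D3(BJ)/def2-SVP in the gas phase. Handle the low modes differently and you reach a 21.3 kcal/mol barrier in free energy (low modes after Grimme, 1 atm) above the separated molecules at ωB97M-V/def2-TZVP//B3LYP-D3(BJ)/def2-SVP in the gas phase. Now the standard state: the harmonic treatment gives a 19.0 kcal/mol barrier in free energy (harmonic, 1 M) above the separated molecules at ωB97M-V/def2-TZVP//B3LYP-D3(BJ)/def2-SVP in the gas phase, and the low-mode treatment gives a 19.4 kcal/mol barrier in free energy (low modes after Grimme, 1 M) above the separated molecules at ωB97M-V/def2-TZVP//B3LYP-D3(BJ)/def2-SVP in the gas phase.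

And the zero? So far you have counted from the separated molecules. Your other zero is the complex that the two partners form. There the calculation finds a 14.3 kcal/mol barrier in electronic energy above the complex of the two partners at ωB97M-V/def2-TZVP//B3LYP-D3(BJ)/def2-SVP in the gas phase. Its counterpart among the free energies is a 15.7 kcal/mol barrier in free energy (low modes after Grimme, 1 M) above the complex of the two partners at ωB97M-V/def2-TZVP//B3LYP-D3(BJ)/def2-SVP in the gas phase.

Where does the step lead? You arrive at a -70.0 kcal/mol reaction energy in electronic energy between the separate, relaxed molecules of the two sides at ωB97M-V/def2-TZVP//B3LYP-D3(BJ)/def2-SVP in the gas phase. The blind forecast of -46.0 kcal/mol for the reaction energy in electronic energy between the separate, relaxed molecules of the two sides at ωB97M-V/def2-TZVP//B3LYP-D3(BJ)/def2-SVP in the gas phase came out 24.0 kcal/mol too high. The path's own ends show a -63.4 kcal/mol reaction energy in electronic energy between the minima at the two ends of the path at ωB97M-V/def2-TZVP//B3LYP-D3(BJ)/def2-SVP in the gas phase. Last stands a -55.8 kcal/mol reaction energy in electronic energy between the minima at the two ends of the path at B3LYP-D3(BJ)/def2-SVP in the gas phase.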